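At the reactant end of the path every bond of the bicyclic lactone `COC(=O)[C@@:8]12C[C@@H](c3ncco3)[C@@H:2]([CH:7]=[CH:9]1)[O:5][C:3]2=O` is still in place. Three six-membered rings share two bridgehead carbons. C8 is one bridgehead and carries the ester group; C2 is the other and carries a hydrogen. Three bridges join C8 and C2. One runs through C9 and C7, which are joined by a double bond. Another runs through C3 and O5: C3 is the carbonyl carbon of the lactone, bonded to C8, and O5 is its ring oxygen, bonded to C2. The remaining bridge has two carbons: a methylene group on C8 and, next to C2, a ring carbon that carries the oxazole ring.

The step as drawn is `COC(=O)[C@@:8]12C[C@@H](c3ncco3)[C@@H:2]([CH:7]=[CH:9]1)[O:5][C:3]2=O>>COC(=O)[C:8]1=[CH:9][CH:7]=[CH:2][C@H](c2ncco2)C1.O=[C:3]=[O:5]`. As drawn, from left to right, this step is a retro-Diels-Alder loss of carbon dioxide from the bicyclic adduct of a 2-pyrone and an alkene. Two bonds break: C8-C3 and C2-O5. C3, O5 and the carbonyl oxygen on C3 leave as `O=[C:3]=[O:5]`, and in the drawn structures O5-C3 rises to a double bond. In the ring that remains, `COC(=O)[C:8]1=[CH:9][CH:7]=[CH:2][C@H](c2ncco2)C1`, C8-C9 rises to a double bond, C7-C2 rises to a double bond and C9-C7 drops to a single bond. The ester group stays on C8, and the methylene group and the carbon with the oxazole ring are carried over unchanged.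

The bond orders are of Wiberg's kind, in the IAO basis. The level is B3LYP-D3(BJ)/def2-SVP in the gas phase and the energies are given in electronic energy, unless something else is named; a barrier is counted from the minimum at the reactant end of the path. The two bonds to look at along the path are C8-C3 and C2-O5. 2% into the stretch of the path in which the bonds change, the electronic energy at B3LYP-D3(BJ)/def2-SVP in the gas phase stands at 7.7 kcal/mol above the minimum at the reactant end of the path; C8-C3 is 1.55 Å long (bond order 0.89), C2-O5 is 1.61 Å long (0.82).

Where on this stretch does the transition state lie? The transition state lies at 51% of the stretch of the path in which the bonds change. Its shape is s-cis: the non-reacting carbonyl group on C8 has its oxygen on the same side of its bond to C8 as the forming double bond C8-C9. How high does the path climb to reach it? The calculation finds a 30.1 kcal/mol barrier in electronic energy above the minimum at the reactant end of the path at B3LYP-D3(BJ)/def2-SVP in the gas phase. Beside it stands a 37.1 kcal/mol barrier in electronic energy above the minimum at the reactant end of the path at ωB97M-V/def2-TZVP//B3LYP-D3(BJ)/def2-SVP in the gas phase.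

Do C8-C3 and C2-O5 break together or one after the other? Along the path C8-C3 lags behind C2-O5. C2-O5 reaches half of its change at 39% of the stretch of the path in which the bonds change, and C8-C3 reaches half of its change at 56% of that stretch. At the transition state itself, which of C8-C3 and C2-O5 has come further? At the transition state, C8-C3 is less advanced than C2-O5. How far has the pair gone on average at that point? The two breaking bonds have made 54% of their change in bond order at the transition state, on average: by that measure (under 40% early, over 60% late) it is central; where it lies on the way, in per cent of the stretch, is another measure. The path runs in one stage.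

C8-C3 and C2-O5 are then read again on the other side of the barrier. 99% into the stretch of the path in which the bonds change, the electronic energy at B3LYP-D3(BJ)/def2-SVP in the gas phase stands at 8.1 kcal/mol above the minimum at the reactant end of the path; C8-C3 is 2.42 Å long (bond order 0.07), C2-O5 is 2.42 Å long (0.03). At 99% of that stretch the path is not yet at its end: the energy there lies 21.2 kcal/mol above the minimum at the product end of the path. The step as a whole has a reaction energy in electronic energy between the minima at the two ends of the path at B3LYP-D3(BJ)/def2-SVP in the gas phase that comes to -13.1 kcal/mol.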